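`CCO[C:2]1=[CH:8][C@@H:5]2O[C@H:9]1[CH:4]=[CH:6]2>>CCO[C:2]#[CH:8].o1[cH:5][cH:6][cH:4][cH:9]1`

`Fc1cc(F)cc([C:2]2=[CH:8][C@@H:5]3O[C@H:9]2[CH:4]=[CH:6]3)c1>>Fc1cc(F)cc([C:2]#[CH:8])c1.o1[cH:5][cH:6][cH:4][cH:9]1`

Each of the two reactions drawn here, read from left to right, is a retro-Diels-Alder loss of an alkyne from a 7-oxanorbornadiene to a furan.

What stays the same in both reactions is the skeleton and the set of bonds that change. Each reactant is a bicycle: a six-membered carbon ring spanned by a single oxygen bridge. In the labelled drawings the ring runs C2, C8, C5, C6, C4, C9, and the oxygen links the bridgeheads C5 and C9. C2-C8 and C4-C6 are the two bonds drawn double. Two bonds break, C5-C8 and C9-C2, and no bond forms between atoms that were unbonded. C5-C6 and C4-C9 each rise to a double bond, C6-C4 drops to a single bond, and C2-C8 is drawn triple in the product.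

The one group that is changed stands on C2, an atom that loses its bond to C9. In the ethoxy member it is an ethoxy group, attached through its oxygen. In the 3,5-difluorophenyl member it is a 3,5-difluorophenyl group, attached through a ring carbon, with fluorine on the two positions meta to that carbon. C8 carries a hydrogen in both members.

One product is furan, a five-membered ring, identical in the two reactions. Its ring atoms are the bridging oxygen, C5, C6, C4 and C9. The other product is a terminal alkyne built from C2 and C8, bearing the changed group on C2.

All barriers here are electronic energies from one level, B3LYP-D3(BJ)/def2-SVP; one set of geometries, from the gas phase, serves both media; no lower barrier is named where the two lie within 1.0 kcal/mol; either member's barrier starts from the reactant at its lowest located minimum.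

The barriers in the gas phase are 42.5 kcal/mol for the ethoxy member and 35.0 kcal/mol for the 3,5-difluorophenyl member: the two lie 7.5 kcal/mol apart, and the 3,5-difluorophenyl member has the lower barrier.

In a conductor-like polarizable continuum model of toluene, the ethoxy member has a barrier of 42.8 kcal/mol and the 3,5-difluorophenyl member one of 35.5 kcal/mol; the 3,5-difluorophenyl member's is the lower by 7.3 kcal/mol.

The change from the gas phase to the conductor-like model of toluene moves the ethoxy member's barrier by +0.3 kcal/mol and the 3,5-difluorophenyl member's by +0.5 kcal/mol: the gap (the 3,5-difluorophenyl member's barrier less the ethoxy member's) goes from -7.5 kcal/mol to -7.3 kcal/mol and so moves by 0.2 kcal/mol.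

For the 202 pairs counted in this class, which 157 reactions make up, the median size of a barrier's move is 0.1 kcal/mol, that of a gap's move 0.1 kcal/mol; 0.2 kcal/mol or less is the move of eight gaps in ten; where the gap is called in the gas phase, in 95 pairs, the order holds in the conductor-like model of toluene in 93, turns in none and is too close to call in 2; this pair is one of those counted.

When a further pair of the class is taken up, the gap in the conductor-like model of toluene is estimated as the gap in the gas phase, plus or minus 0.2 kcal/mol in eight cases of ten; the barriers themselves move no further in this class: 0.1 kcal/mol in the median against 0.1 kcal/mol; none of these numbers says how accurate the continuum model is.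

This pair's own move of the gap, 0.2 kcal/mol, lies within the 0.2 kcal/mol that covers eight cases of ten; and the order stands: the lower barrier is the 3,5-difluorophenyl member's in the gas phase and in the conductor-like model of toluene.

How often such an estimate holds was counted on some computed cases of the class; for further cases it may hold less often.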